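The question asks which bonds change, between which atoms, in `C1CC1[C@H:2]1[CH:3]=[CH:5][CH2:1][N:9]=[N:4]1>>C1CC1/[CH:2]=[CH:3]\[CH:5]=[CH2:1].[N:4]#[N:9]`, and how high the barrier of this step stands. The step drawn here, read from left to right, is a retro-Diels-Alder loss of dinitrogen from a 3,6-dihydropyridazine to a diene.

C2 carries the one substituent of the reactant, a cyclopropyl group, beside one hydrogen, and it is a stereocentre as drawn. Its ring neighbours are N4 and C3. C1 stands across the ring from C2; it is a methylene carbon with two hydrogens, and its ring neighbours are N9 and C5. The six ring atoms run C2, C3, C5, C1, N9, N4 and back to C2. C3 and C5 each bear one hydrogen and share the carbon-carbon double bond of the ring. N9 and N4 bear no hydrogen and share the nitrogen-nitrogen double bond. Each nitrogen is therefore tied to one saturated carbon, N4 to C2 and N9 to C1.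

Those two links are the bonds that are lost: C2-N4 breaks, and C1-N9 breaks. No new bond joins two atoms that were unbonded in the reactant. The other four changes are changes of order along the ring. C2-C3 rises to a double bond. C5-C1 rises to a double bond. C3-C5 drops to a single bond. N9-N4 rises to a triple bond. The three-membered ring is drawn unchanged on both sides.

N4 and N9 leave as `N#N`, bonded to each other alone. The organic product `[CH2:1]=[CH:5]/[CH:3]=[CH:2]\C1CC1` is an open chain with two carbon-carbon double bonds joined through C3-C5. C1 is now a methylene end, and C2 bears the cyclopropyl group, one hydrogen and a double bond to C3, with the cyclopropyl group and C5 cis across that bond.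

Both barriers count from the reactant at its lowest located minimum, at B3LYP-D3(BJ)/def2-SVP, with geometries and harmonic frequencies of that level, as an ideal gas at 298.15 K and 1 atm; in this class one molecule passes through the saddle point. Added here are the changes in zero-point energy and thermal enthalpy and the entropy term, which is minus the temperature times the change in entropy. 11.4 kcal/mol in electronic energy, 9.0 kcal/mol in free energy: a correction of -2.4 kcal/mol. One molecule keeps its translation and nearly all its rotation: the entropy term alone comes to -0.6 kcal/mol. 337 reactions of the class are counted: their median correction is -1.9 kcal/mol, and four of five run from -2.3 kcal/mol to -1.3 kcal/mol; here it lies under that range. Taking 1.9 kcal/mol off the electronic barrier of each of these reactions gave the one in free energy to within 0.6 kcal/mol in at least four cases in five: the margin to keep. Here: 9.5 kcal/mol with the median correction, 9.0 kcal/mol by the calculation: 0.5 kcal/mol apart, inside the margin; the margin is the longer of that range's two sides from the median, so a reaction beyond the end nearer the median can still lie inside it.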